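`C[C:7]1=[C:6](c2ccco2)[N:5](C)[C:9](=[O:1])[C:3]1=[O:8]`

Before any number, what do the drawings themselves settle? C6 carries the group that changes from member to member. N5 and C7 each carry a methyl group, and C3 and C9 each carry a doubly bonded oxygen. Each reactant as drawn is a five-membered ring with one nitrogen and two neighbouring carbonyl groups. The 2-furyl member serves as the example: `C[C:7]1=[C:6](c2ccco2)[N:5](C)[C:9](=[O:1])[C:3]1=[O:8]>>C[C:7](/[C:6](c1ccco1)=[N:5]/C)=[C:3]=[O:8].[C-:9]#[O+:1]`. Two bonds break, N5-C9 and C9-C3. C9 leaves with O1 as carbon monoxide, and what remains of the ring opens to a chain. In that chain N5-C6 rises to a double bond, C3-C7 rises to a double bond, and C7-C6 drops to a single bond; in the carbon monoxide, C9-O1 rises to a triple bond.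

What differs, then, and where does it sit? The varied group stands on C6, a reacting atom joined to N5, and N5 is joined to the departing C9. The atom that ties the group to C6 sorts the nine members. Three put oxygen there: methoxy `COC1=C(C)C(=O)C(=O)N1C`, ethoxy `CCOC1=C(C)C(=O)C(=O)N1C` and trifluoromethoxy `CC1=C(OC(F)(F)F)N(C)C(=O)C1=O`. Four put a saturated carbon there: ethyl `CCC1=C(C)C(=O)C(=O)N1C`, isopropyl `CC1=C(C(C)C)N(C)C(=O)C1=O`, methoxymethyl `COCC1=C(C)C(=O)C(=O)N1C` and (methoxycarbonyl)methyl `COC(=O)CC1=C(C)C(=O)C(=O)N1C`. Two put a ring carbon there: 2-furyl `CC1=C(c2ccco2)N(C)C(=O)C1=O` and 4-pyridyl `CC1=C(c2ccncc2)N(C)C(=O)C1=O`.

The drawings stop there. They leave open how high the climb is for each member, and whether anything else moves along with it. Any height needs a stated convention: energies are given in electronic energy at ωB97M-V/def2-TZVP//B3LYP-D3(BJ)/def2-SVP in the gas phase, unless something else is named, and a barrier is counted from the reactant at its lowest located minimum.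

Pairs are the careful way to look. A ring carbon and a saturated carbon on C6 meet in the opening pair: the barrier in electronic energy above the reactant at its lowest located minimum at ωB97M-V/def2-TZVP//B3LYP-D3(BJ)/def2-SVP in the gas phase for the 2-furyl member, 48.6 kcal/mol, and that for the (methoxycarbonyl)methyl member, 47.7 kcal/mol, are about the same. For the two simple alkyl groups, the barrier in electronic energy above the reactant at its lowest located minimum at ωB97M-V/def2-TZVP//B3LYP-D3(BJ)/def2-SVP in the gas phase for the isopropyl member, 49.5 kcal/mol, is higher than that for the ethyl member, 48.2 kcal/mol. Oxygen and a ring carbon on C6 stand side by side in the next pair: the barrier in electronic energy above the reactant at its lowest located minimum at ωB97M-V/def2-TZVP//B3LYP-D3(BJ)/def2-SVP in the gas phase for the methoxy member, 46.5 kcal/mol, and that for the 4-pyridyl member, 47.3 kcal/mol, are about the same. Ethoxy puts its oxygen directly on C6, and methoxymethyl puts its oxygen one carbon away: the barrier in electronic energy above the reactant at its lowest located minimum at ωB97M-V/def2-TZVP//B3LYP-D3(BJ)/def2-SVP in the gas phase for the ethoxy member, 46.9 kcal/mol, is lower than that for the methoxymethyl member, 49.2 kcal/mol. One member remains to be placed, and its three fluorines sit on the carbon beyond the oxygen. The lowest barrier in electronic energy above the reactant at its lowest located minimum at ωB97M-V/def2-TZVP//B3LYP-D3(BJ)/def2-SVP in the gas phase in the series is 42.4 kcal/mol, for the trifluoromethoxy member.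

A barrier alone leaves open what the finished opening costs. What has to be known next is that cost, group by group. With oxygen on C6, the calculation arrives at a reaction energy of 32.0 kcal/mol in electronic energy between the separate, relaxed molecules of the two sides at ωB97M-V/def2-TZVP//B3LYP-D3(BJ)/def2-SVP in the gas phase for the methoxy member. The ethoxy group on C6 brings a reaction energy of 31.7 kcal/mol in electronic energy between the separate, relaxed molecules of the two sides at ωB97M-V/def2-TZVP//B3LYP-D3(BJ)/def2-SVP in the gas phase for the ethoxy member. The fluorinated group brings a reaction energy of 25.2 kcal/mol in electronic energy between the separate, relaxed molecules of the two sides at ωB97M-V/def2-TZVP//B3LYP-D3(BJ)/def2-SVP in the gas phase for the trifluoromethoxy member. With a saturated carbon on C6, there is a reaction energy of 33.6 kcal/mol in electronic energy between the separate, relaxed molecules of the two sides at ωB97M-V/def2-TZVP//B3LYP-D3(BJ)/def2-SVP in the gas phase for the ethyl member. The branched group comes with a reaction energy of 33.1 kcal/mol in electronic energy between the separate, relaxed molecules of the two sides at ωB97M-V/def2-TZVP//B3LYP-D3(BJ)/def2-SVP in the gas phase for the isopropyl member. The ether side chain comes with a reaction energy of 33.8 kcal/mol in electronic energy between the separate, relaxed molecules of the two sides at ωB97M-V/def2-TZVP//B3LYP-D3(BJ)/def2-SVP in the gas phase for the methoxymethyl member. The ester side chain stands at a reaction energy of 32.6 kcal/mol in electronic energy between the separate, relaxed molecules of the two sides at ωB97M-V/def2-TZVP//B3LYP-D3(BJ)/def2-SVP in the gas phase for the (methoxycarbonyl)methyl member. The furan ring brings a reaction energy of 33.0 kcal/mol in electronic energy between the separate, relaxed molecules of the two sides at ωB97M-V/def2-TZVP//B3LYP-D3(BJ)/def2-SVP in the gas phase for the 2-furyl member. The pyridine ring brings a reaction energy of 31.7 kcal/mol in electronic energy between the separate, relaxed molecules of the two sides at ωB97M-V/def2-TZVP//B3LYP-D3(BJ)/def2-SVP in the gas phase for the 4-pyridyl member.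

Does the reaction energy go along with the barrier here?

Among the nine members, in every pair that differs in both, the lower barrier in electronic energy above the reactant at its lowest located minimum at ωB97M-V/def2-TZVP//B3LYP-D3(BJ)/def2-SVP in the gas phase goes with the lower reaction energy between the separate, relaxed molecules of the two sides; in four further pairs the barrier differs though the reaction energy does not.

The next quantity is a length at the transition state. Of the two bonds that break, the one to test is the bond between the two carbonyl carbons. Oxygen on C6 gives a C9-C3 distance of 2.31 Å at the transition state of the methoxy member, a C9-C3 distance of 2.32 Å at the transition state of the ethoxy member and a C9-C3 distance of 2.19 Å at the transition state of the trifluoromethoxy member. The two alkyl groups give a C9-C3 distance of 2.35 Å at the transition state of the ethyl member and a C9-C3 distance of 2.36 Å at the transition state of the isopropyl member. The two side chains that hold oxygen give a C9-C3 distance of 2.34 Å at the transition state of the methoxymethyl member and a C9-C3 distance of 2.33 Å at the transition state of the (methoxycarbonyl)methyl member. The two ring groups give a C9-C3 distance of 2.29 Å at the transition state of the 2-furyl member and a C9-C3 distance of 2.28 Å at the transition state of the 4-pyridyl member.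

Does the C9-C3 distance at the transition state go along with the barrier here?

Among the nine members, in every pair that differs in both, the lower barrier in electronic energy above the reactant at its lowest located minimum at ωB97M-V/def2-TZVP//B3LYP-D3(BJ)/def2-SVP in the gas phase goes with the shorter C9-C3 distance at the transition state; in ten further pairs the barrier differs though that distance does not.

How far have the two breaking bonds come at that point? A measure has to be named for that question. Bond orders are Wiberg bond orders in the IAO basis, at B3LYP-D3(BJ)/def2-SVP. The transition state is late in all nine members. Is the breaking even between the two bonds? At the transition state of the isopropyl member, C9-C3 and N5-C9 are about equally far along. The member with the fluorines deserves the same question. N5-C9 has covered 77% of the way to its product bond order at the transition state of the trifluoromethoxy member, and C9-C3 has covered 67% of the way to its product bond order.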